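The forecaster had before it only the drawn structures, `[H]/[O+:8]=[C:3](N)/[C-:5]=[O+:4]\[CH-:9]C` and `C[CH:9]([O:4][C:5]#[C:3]N)[OH:8]`, the list of bonds that change, and the level and medium of the calculation to come. It had no geometry, no energy and no charge. From the drawings alone this much can be read: the hydroxyl oxygen O8 is bonded to C3, which also bears the amino group; C3 is joined to C5, C5 to O4, and O4 to C9, which bears a methyl group. In the product O8 sits on C9. C9-O8 forms and O8-C3 breaks, and the reacting atoms O8, C3, C5, O4 and C9 make up a ring of five atoms at the saddle point.

The forecaster pictured the reactant as a charge-separated species of high energy. It reasoned that C9 would accept the nearby hydroxyl oxygen willingly. It argued that the amino group should help C3 to release O8. The forecaster thought the product would gain a strong new bond to oxygen and shed the separation of charge, so the step should run strongly toward the product. It inferred that the transition state should therefore come early. The forecaster concluded that the new bond would still be long at that point, and that the breaking bond would be stretched only somewhat from its starting length. For the barrier it expected a low value, since it judged the five-atom ring a favourable arrangement and C9 a reactive centre.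

Geometry comes first. In the optimised saddle point the new contact appears as C9-O8 at 1.80 Å at the transition state, against C9-O8 at 1.38 Å at the product end of the path. The blind forecast of 2.05 Å for C9-O8 at the transition state came out 0.25 Å too long. The departing bond starts with O8-C3 at 1.38 Å at the reactant end of the path and is found with O8-C3 at 1.51 Å at the transition state. On this second distance, the forecast of 1.50 Å for O8-C3 came out 0.01 Å too short, which counts as a hit.

How far the two bonds have come is a matter of bond orders, and here the charges are IAO charges and the bond orders are of Wiberg's kind, in the IAO basis, at B3LYP-D3(BJ)/def2-SVP. The analysis yields a bond order of 0.47 for C9-O8 at the transition state and a bond order of 0.78 for O8-C3. In terms of progress, C9-O8 stands at 44% of its change in bond order, while O8-C3 stands at 22% of its change in bond order. The two forming and breaking bonds have made 33% of their change in bond order on average. As to where the saddle point lies on the path, the blind forecast that the transition state would be early holds: the transition state is early.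

What remains is the height of the saddle point. For the convention, energies are given in electronic energy at ωB97M-V/def2-TZVP//B3LYP-D3(BJ)/def2-SVP in the gas phase, unless something else is named, and a barrier is counted from the minimum at the reactant end of the path. The end points of the path are separated by a reaction energy in electronic energy between the minima at the two ends of the path at ωB97M-V/def2-TZVP//B3LYP-D3(BJ)/def2-SVP in the gas phase that comes to -41.1 kcal/mol. The calculation gives a 7.0 kcal/mol barrier in electronic energy above the minimum at the reactant end of the path at ωB97M-V/def2-TZVP//B3LYP-D3(BJ)/def2-SVP in the gas phase. The blind forecast of 12.0 kcal/mol for the barrier in electronic energy above the minimum at the reactant end of the path at ωB97M-V/def2-TZVP//B3LYP-D3(BJ)/def2-SVP in the gas phase came out 5.0 kcal/mol too high.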